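Notes on one saddle point, so I can find my way back to it. The drawn step: `C[C@@H:9]1[CH2:7][C:3]([N+](=O)[O-])=[N:4]1>>C/[CH:9]=[N:4]\[C:3]([N+](=O)[O-])=[CH2:7]`. The nitro group sits on C3, the methyl group sits on C9, and C7 is a plain methylene between them in the ring. N4 carries no substituent and links C3 to C9. The reactant is a four-membered ring. The step drawn here, read from left to right, is a four-electron ring opening of a 1-azetine.

Bookkeeping from the drawing: C7-C9 breaks. C7-C3 rises to a double bond, N4-C9 rises to a double bond, and C3-N4 drops to a single bond. The product is an open chain, with the nitro group on C3 and the methyl group on C9.

Open questions for this step: how high is the saddle point above the reactant? Does that height depend on the kind of energy I quote? From which minimum does the count begin?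

For the numbers, the level is ωB97M-V/def2-TZVP//B3LYP-D3(BJ)/def2-SVP in the gas phase and the energies are given in electronic energy, unless something else is named; a barrier is counted from the reactant at its lowest located minimum. The starting figure for this step is a 40.6 kcal/mol barrier in electronic energy above the reactant at its lowest located minimum at ωB97M-V/def2-TZVP//B3LYP-D3(BJ)/def2-SVP in the gas phase.

Now the kinds of energy, one at a time. With zero-point energy included, the step carries a 38.8 kcal/mol barrier in electronic energy with zero-point energy above the reactant at its lowest located minimum at ωB97M-V/def2-TZVP//B3LYP-D3(BJ)/def2-SVP in the gas phase. As a shift, going from electronic energy to electronic energy with zero-point energy at B3LYP-D3(BJ)/def2-SVP in the gas phase lowers the barrier, counted from the reactant at its lowest located minimum, by 1.8 kcal/mol.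

The enthalpy of activation is the enthalpy of the transition state minus that of the reactant, which adds the zero-point and thermal terms to the electronic difference. For this step the calculation reports a 38.7 kcal/mol barrier in enthalpy above the reactant at its lowest located minimum at ωB97M-V/def2-TZVP//B3LYP-D3(BJ)/def2-SVP in the gas phase. As a shift, going from electronic energy to enthalpy at B3LYP-D3(BJ)/def2-SVP in the gas phase lowers the barrier, counted from the reactant at its lowest located minimum, by 1.9 kcal/mol.

Next on the ladder stands a 38.8 kcal/mol barrier in free energy (harmonic, 1 atm) above the reactant at its lowest located minimum at ωB97M-V/def2-TZVP//B3LYP-D3(BJ)/def2-SVP in the gas phase. Its shift: going from electronic energy to free energy (harmonic, 1 atm) at B3LYP-D3(BJ)/def2-SVP in the gas phase lowers the barrier, counted from the reactant at its lowest located minimum, by 1.8 kcal/mol.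

The treatment of low modes is the next item, and here the step has a 38.8 kcal/mol barrier in free energy (low modes after Grimme, 1 atm) above the reactant at its lowest located minimum at ωB97M-V/def2-TZVP//B3LYP-D3(BJ)/def2-SVP in the gas phase. Written as a shift, going from electronic energy to free energy (low modes after Grimme, 1 atm) at B3LYP-D3(BJ)/def2-SVP in the gas phase lowers the barrier, counted from the reactant at its lowest located minimum, by 1.7 kcal/mol.

Then comes the standard state. The harmonic treatment gives a 38.8 kcal/mol barrier in free energy (harmonic, 1 M) above the reactant at its lowest located minimum at ωB97M-V/def2-TZVP//B3LYP-D3(BJ)/def2-SVP in the gas phase. The Grimme treatment gives a 38.8 kcal/mol barrier in free energy (low modes after Grimme, 1 M) above the reactant at its lowest located minimum at ωB97M-V/def2-TZVP//B3LYP-D3(BJ)/def2-SVP in the gas phase.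

Where does the count start? Everything so far starts from the reactant at its lowest located minimum. The path has a reactant end of its own, and from there the count comes to a 40.6 kcal/mol barrier in electronic energy above the minimum at the reactant end of the path at ωB97M-V/def2-TZVP//B3LYP-D3(BJ)/def2-SVP in the gas phase.

Where does the step lead? The step shows a reaction energy of -8.8 kcal/mol in electronic energy between the minima at the two ends of the path at B3LYP-D3(BJ)/def2-SVP in the gas phase. The step has a reaction energy of -4.0 kcal/mol in electronic energy between the minima at the two ends of the path at ωB97M-V/def2-TZVP//B3LYP-D3(BJ)/def2-SVP in the gas phase.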